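`Br[c:5]1o[cH:9][cH:1][cH:4]1.CNC(=O)[CH:3]=[CH2:2]`

Notes to self on the bromofuran cycloaddition. Bonds to make: C5-C2 forms and C9-C3 forms. Nothing breaks outright; the rest is a reshuffling of double bonds. C5-C4 drops to a single bond, C1-C9 drops to a single bond, C2-C3 drops to a single bond, and C4-C1 rises to a double bond.

The players: the furan `Br[c:5]1o[cH:9][cH:1][cH:4]1` carries bromine on C5, next to the ring oxygen, and has hydrogen on C9, the carbon on the other side of that oxygen. The alkene `CNC(=O)[CH:3]=[CH2:2]` has a methylene end, C2, and the carbon C3 that bears the methylamide group. In the product `CNC(=O)[C@@H:3]1[C@H:9]2O[C@:5](Br)([CH:4]=[CH:1]2)[CH2:2]1` the methylene carbon C2 is joined to the brominated C5, and the amide-bearing C3 is joined to C9. The oxygen now bridges C5 and C9, and the one remaining ring double bond lies between C4 and C1.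

At the saddle point the reacting atoms C5, C4, C1, C9, C3 and C2 form a ring of six atoms; the shape is endo, with the alkene partner s-cis. All stationary points, the saddle point and the minima on both sides, were optimised at B3LYP-D3(BJ)/def2-SVP, and every other level below is a single point on those geometries.

Questions I want answered for later. How high is the barrier at the level of the geometries? What does each other level make of it, and which way does each shift go? What is the reaction energy at each?

Convention for everything below: the level is B3LYP-D3(BJ)/def2-SVP in the gas phase and the energies are given in electronic energy, unless something else is named; a barrier is counted from the separated molecules.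

For the geometry's own level the calculation gives a barrier in electronic energy above the separated molecules at B3LYP-D3(BJ)/def2-SVP in the gas phase that comes to 14.1 kcal/mol. Alongside it stands a reaction energy in electronic energy between the separate, relaxed molecules of the two sides at B3LYP-D3(BJ)/def2-SVP in the gas phase that comes to -13.2 kcal/mol.

Next, same basis set, going through the names one after another. The single points yield a barrier in electronic energy above the separated molecules at B3LYP/def2-SVP//B3LYP-D3(BJ)/def2-SVP in the gas phase that comes to 23.4 kcal/mol. As for the shift, set against B3LYP-D3(BJ)/def2-SVP, B3LYP/def2-SVP//B3LYP-D3(BJ)/def2-SVP raises the barrier, counted from the separated molecules, by 9.2 kcal/mol, both in electronic energy in the gas phase. The reaction side here is a reaction energy in electronic energy between the separate, relaxed molecules of the two sides at B3LYP/def2-SVP//B3LYP-D3(BJ)/def2-SVP in the gas phase that comes to -4.3 kcal/mol.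

Then the next name with that basis set, where I find a barrier in electronic energy above the separated molecules at PBE0-D3(BJ)/def2-SVP//B3LYP-D3(BJ)/def2-SVP in the gas phase that comes to 10.7 kcal/mol. Set against B3LYP-D3(BJ)/def2-SVP, PBE0-D3(BJ)/def2-SVP//B3LYP-D3(BJ)/def2-SVP lowers the barrier, counted from the separated molecules, by 3.4 kcal/mol, both in electronic energy in the gas phase. It comes with a reaction energy in electronic energy between the separate, relaxed molecules of the two sides at PBE0-D3(BJ)/def2-SVP//B3LYP-D3(BJ)/def2-SVP in the gas phase that comes to -21.9 kcal/mol.

Now the two levels with the other basis set. One of them has a barrier in electronic energy above the separated molecules at ωB97X-D/def2-TZVP//B3LYP-D3(BJ)/def2-SVP in the gas phase that comes to 20.4 kcal/mol. Set against B3LYP-D3(BJ)/def2-SVP, ωB97X-D/def2-TZVP//B3LYP-D3(BJ)/def2-SVP raises the barrier, counted from the separated molecules, by 6.2 kcal/mol, both in electronic energy in the gas phase. Its companion number is a reaction energy in electronic energy between the separate, relaxed molecules of the two sides at ωB97X-D/def2-TZVP//B3LYP-D3(BJ)/def2-SVP in the gas phase that comes to -14.5 kcal/mol.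

The remaining level returns a barrier in electronic energy above the separated molecules at ωB97M-V/def2-TZVP//B3LYP-D3(BJ)/def2-SVP in the gas phase that comes to 17.6 kcal/mol. Set against B3LYP-D3(BJ)/def2-SVP, ωB97M-V/def2-TZVP//B3LYP-D3(BJ)/def2-SVP raises the barrier, counted from the separated molecules, by 3.5 kcal/mol, both in electronic energy in the gas phase. To complete the set, this one has a reaction energy in electronic energy between the separate, relaxed molecules of the two sides at ωB97M-V/def2-TZVP//B3LYP-D3(BJ)/def2-SVP in the gas phase that comes to -17.9 kcal/mol.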